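In `C[C:7]#[CH:3].COc1ccc([S:8][OH:6])cc1>>COc1ccc([S@@:8](/[CH:3]=[CH:7]/C)=[O:6])cc1`, the terminal alkyne carbon C3 carries one hydrogen and the internal alkyne carbon C7 carries a methyl group, while the sulfur S8 bears the hydroxyl oxygen O6 and a benzene ring with a methoxy group para to S8. The step drawn here, read from left to right, is a syn addition of a sulfenic acid to an alkyne over five centres, giving the vinyl sulfoxide. The alkyne is propyne. Two bonds form and one breaks. C3-S8 forms, joining the sulfur to the terminal carbon. H6 passes from O6 to C7: O6-H6 breaks and C7-H6 forms, placing this hydrogen on the carbon that bears the methyl group. C7-C3 is a triple bond in propyne and a double bond in the product. The sulfur-oxygen link, single in the acid, is drawn double in the sulfoxide, where S8 bears O6, C3 and the ring and is drawn with a defined configuration. Across the C7-C3 double bond, S8 and H6 stand on one side, and the methyl group stands opposite S8. Every barrier here is an electronic energy at B3LYP-D3(BJ)/def2-SVP; nothing was optimised in a solvent model: the gas-phase geometries are kept, and the energy in such a model is computed on them as they are; barriers are heights above the separated molecules. This step has a barrier of 10.9 kcal/mol in the gas phase and one of 14.1 kcal/mol in a conductor-like polarizable continuum model of acetonitrile; the shift with the change of medium is +3.2 kcal/mol. Across the 338 steps counted in this class, the same change of medium shifts the barrier by +3.0 kcal/mol in the median, and by +2.3 kcal/mol to +3.7 kcal/mol in eight of ten; this step belongs to those counted and lies within that span. Turning to a further step of this class, the estimate of the barrier in the conductor-like model of acetonitrile is the value in the gas phase plus 3.0 kcal/mol, the margin being 0.7 kcal/mol, the span's greatest distance from the median; the margin tells how well the one medium's barrier can stand in for the other's, nothing on the continuum model's accuracy. For the step at hand, 10.9 kcal/mol plus 3.0 kcal/mol gives 13.9 kcal/mol; computed in the conductor-like model of acetonitrile, the barrier is 14.1 kcal/mol, so that 0.2 kcal/mol lies between the two, inside the margin; had nothing been added, 3.2 kcal/mol would lie between the two.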